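Look with me at the two molecules as they are drawn. One is ethane, `C[CH3:3]`: C3 is a methyl carbon that carries the other methyl group and the hydrogen H3. The other is `[H]/N=[C-:6]/[NH+:1]=[N:7]\[H]`. Its carbon C6 bears a formal negative charge and sits between an imine nitrogen and N1; N1 bears the formal positive charge and one hydrogen, and it is drawn with a double bond to N7, the terminal nitrogen, which has a hydrogen of its own.

What has to happen to reach `[H]/N=[C:6](/[NH:1][NH2:7])[CH2:3]C`? C3-H3 breaks. C3-C6 forms, and this new bond puts the ethyl group on the carbon next to the imine nitrogen. N7-H3 forms, and the terminal nitrogen ends up with two hydrogens. N1-N7 drops to a single bond. The formal charges on C6 and N1 are gone in the product.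

All of this is written as one step with one saddle point. How high is it? You need a convention for that question: barriers are counted from the separated molecules; unless something else is named they are given in electronic energy, in the gas phase, at B3LYP-D3(BJ)/def2-SVP. The saddle point and the minima on both sides were optimised at B3LYP-D3(BJ)/def2-SVP, and every other level named below is a single point on those structures.

What does the number look like from one level to the next? In the calculation, keeping the structures of the saddle point and of the minima on both sides as B3LYP-D3(BJ)/def2-SVP gave them, the barrier in electronic energy above the separated molecules in the gas phase is 19.4 kcal/mol at B3LYP-D3(BJ)/def2-SVP, 24.2 kcal/mol at B3LYP/def2-SVP and 20.5 kcal/mol at ωB97M-V/def2-TZVP.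

Take the two levels that share a name. What does the dispersion term do here? The computed answer is that at B3LYP-D3(BJ)/def2-SVP, in electronic energy, the D3(BJ) dispersion term lowers the barrier, counted from the separated molecules, by 4.8 kcal/mol.

And the remaining level, with its own basis set? Here going from B3LYP-D3(BJ)/def2-SVP to ωB97M-V/def2-TZVP//B3LYP-D3(BJ)/def2-SVP, in electronic energy in the gas phase, raises the barrier, counted from the separated molecules, by 1.1 kcal/mol.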